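The forecaster thought about the pairing of the ends the moment it saw this step: `Clc1ccc([N:6]=[N+:7]=[N-:5])cc1.C[Se][CH:4]=[CH2:2]>>C[Se][C@@H:4]1[N:6](c2ccc(Cl)cc2)[N:7]=[N:5][CH2:2]1`.

As drawn, from left to right, this step is a 1,3-dipolar cycloaddition of an azide to an alkene.

Partner A is `[N-:5]=[N+:7]=[N:6]c1ccc(Cl)cc1`, which bears N5, N6 and N7, and partner B is `[CH2:2]=[CH:4][Se]C`, which bears C2 and C4.

Let us read the drawing slowly before anything else. N5 is the free end of the azide, N7 is its middle atom with the formal plus charge, and N6 carries the chlorophenyl ring. C2 is the methylene end of the alkene, and C4 carries the selenium with its methyl group. N6-C4 and N5-C2 are the two new bonds, and a ring of five atoms closes. N6-N7 drops to a single bond, C4-C2 drops to a single bond, and N5-N7 is drawn double on both sides.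

Now we follow the forecaster's line of thought. The forecaster reasoned that the methylseleno group would push electron density into the alkene and onto C2. It expected the azide end best able to accept that density to pair with C2. The forecaster expected N5-C2 to be the more advanced bond at the saddle point and N6-C4 to trail it. It reasoned that C4 could tolerate positive character because the selenium group would stabilise it. That should give a shorter distance for N5-C2 than for N6-C4.

The forecaster reasoned that losing the straight line of the azide would cost energy, and it reasoned that the orbital energies would match imperfectly. It judged that the selenium group would help relative to a plain alkene, and it judged that the chlorine would help a little. The forecaster concluded that the overall degree of bond formation would put the transition state at a central position on the path.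

Now we turn to the calculation and begin with geometry. The optimised saddle point has N6-C4 at 2.27 Å at the transition state.

The forecast of 2.40 Å for N6-C4 was 0.13 Å too long, which counts as a hit.

The second new contact comes out with N5-C2 at 2.04 Å.

The forecast of 2.10 Å for N5-C2 was 0.06 Å too long, which counts as a hit.

For comparison, the closed ring has N6-C4 at 1.45 Å at the product end of the path and N5-C2 at 1.47 Å.

How far have the bonds come at the saddle point? By bond order is meant the Wiberg bond order in the IAO basis, by charge the IAO charge, at B3LYP-D3(BJ)/def2-SVP. The calculation assigns N6-C4 with a bond order of 0.26 at the transition state and N5-C2 with a bond order of 0.43. Among the bonds already present, we find N6-N7 with a bond order of 1.37, C4-C2 with a bond order of 1.51 and N5-N7 with a bond order of 2.06. N6-C4 has made 27% of its change in bond order, and N5-C2 has made 43% of its change in bond order. The two forming bonds have made 35% of their change in bond order on average.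

The blind forecast that the transition state would be central does not hold: the transition state is early.

Energies come next on our board. The setting, unless another is named: electronic energy, ωB97M-V/def2-TZVP//B3LYP-D3(BJ)/def2-SVP, the gas phase, with a barrier measured from the complex of the two partners. Over the whole step the computed path has a reaction energy of -26.4 kcal/mol at ωB97M-V/def2-TZVP//B3LYP-D3(BJ)/def2-SVP in the gas phase, in electronic energy, between the minima at the two ends of the path.

What does it cost to bend the two molecules into their saddle-point shapes? The electronic distortion energy of partner B at B3LYP-D3(BJ)/def2-SVP in the gas phase, 7.2 kcal/mol, is smaller than that of partner A, 23.6 kcal/mol. Against that bill stands an electronic interaction energy of -18.2 kcal/mol between the two distorted partners at the transition state at B3LYP-D3(BJ)/def2-SVP in the gas phase.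

Now the climb itself.

The barrier in electronic energy above the complex of the two partners in the gas phase, always with the saddle point and the minima on both sides as optimised at B3LYP-D3(BJ)/def2-SVP, comes to 20.2 kcal/mol at B3LYP-D3(BJ)/def2-SVP, 18.0 kcal/mol at B3LYP-D3(BJ)/6-31G(d), 19.9 kcal/mol at PBE0-D3(BJ)/def2-SVP, 24.5 kcal/mol at ωB97X-D/def2-SVP and 25.1 kcal/mol at ωB97M-V/def2-TZVP.

The blind forecast of 17.0 kcal/mol for the barrier in electronic energy above the complex of the two partners at ωB97M-V/def2-TZVP//B3LYP-D3(BJ)/def2-SVP in the gas phase was 8.1 kcal/mol too low.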